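Which groups sit on the reacting atoms? One molecule, `[cH:8]1[cH:6][n:11][n:5][cH:10][n:4]1`, is a six-membered ring of three carbons and three nitrogens. Its C6 carries one hydrogen and stands between C8 and N11; its C10 carries one hydrogen and stands between N4 and N5. The other molecule, `CC(=O)OC[CH:2]=[C:7](C)C`, is an acetate ester with a carbon-carbon double bond between C2 and C7. C2 carries one hydrogen and the methylene bound to the ester oxygen; C7 carries two methyl groups and no hydrogen.

What does the drawing make of these two molecules? The whole step is drawn as `[cH:8]1[cH:6][n:11][n:5][cH:10][n:4]1.CC(=O)OC[CH:2]=[C:7](C)C>>CC(=O)OC[C@H:2]1[C@@H:6]2[CH:8]=[N:4][C@@H:10]([N:5]=[N:11]2)[C:7]1(C)C`.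

The step drawn here, read from left to right, is a Diels-Alder reaction of an azine with an alkene.

Which bonds are new? Two bonds form: C6-C2, which ties the ester-bearing end of the alkene to the ring, and C10-C7, which ties the end with the two methyl groups to it.

Which bonds are gone? None of the drawn bonds is lost outright; several change their drawn order. C2-C7 drops to a single bond. Within the ring, C6-N11, N5-C10, C8-C6 and C10-N4 drop to single bonds. N11-N5 rises to a double bond, and C8-N4 rises to a double bond.

What is the product? `CC(=O)OC[C@H:2]1[C@@H:6]2[CH:8]=[N:4][C@@H:10]([N:5]=[N:11]2)[C:7]1(C)C` is a bicyclic molecule with C6 and C10 as bridgeheads, linked by three bridges of two atoms each: C8 and N4, N11 and N5, C2 and C7. C7 now has four carbon neighbours: C2, C10 and the two methyl carbons. The drawing fixes the configuration at C2, C6 and C10.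

The energies are electronic, in the gas phase; each reaction energy is taken between the separate, relaxed molecules of the two sides; one set of geometries, optimised at B3LYP-D3(BJ)/def2-SVP, serves both levels.

For this step the calculation gives a reaction energy of -14.2 kcal/mol at M06-2X/def2-TZVP and of -17.2 kcal/mol at ωB97M-V/def2-TZVP; the shift is -3.0 kcal/mol.

For this class (586 counted steps), shifts run from -3.7 kcal/mol to -2.6 kcal/mol in eight cases of ten, with a median of -3.1 kcal/mol; this step, one of those counted, lies inside that span.

For a further step of this class, the reaction energy at ωB97M-V/def2-TZVP is estimated as the one at M06-2X/def2-TZVP less 3.1 kcal/mol, with a margin of 0.6 kcal/mol, as far as that span reaches from the median; the margin tells how well the one level can stand in for the other in this class, not how accurate either is.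

This step by the rule: -14.2 kcal/mol less 3.1 kcal/mol comes to -17.3 kcal/mol, against -17.2 kcal/mol at ωB97M-V/def2-TZVP, a gap of 0.1 kcal/mol, inside the margin.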